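`Fc1ccc(-[n:2]2[n:8][n:1][c:5](-c3ccccc3)[n:7]2)cc1`

Two aryl groups sit on the reacting ring: a para-fluorophenyl group on N2 and a phenyl group on C5, as drawn in `Fc1ccc(-[n:2]2[n:8][n:1][c:5](-c3ccccc3)[n:7]2)cc1>>Fc1ccc([N-:2][N+:7]#[C:5]c2ccccc2)cc1.[N:8]#[N:1]`. The step drawn here, read from left to right, is a loss of dinitrogen from a 2,5-disubstituted tetrazole to a nitrile imine. The tetrazole is a five-membered ring of four nitrogen atoms and one carbon atom. Read round the ring, the atoms run N2, N8, N1, C5, N7 and back to N2. N2 therefore has N8 and N7 as ring neighbours, and C5 has N1 and N7. N8, N1 and N7 carry no substituent. Neither aryl group takes part in the bonds that change, and each stays on its atom from reactant to product. No hydrogen atom is involved in any change either. Two ring bonds break: C5-N1 and N2-N8. C5-N1 links the phenyl-bearing carbon to N1, and N2-N8 links the aryl-bearing nitrogen to N8. The two broken bonds lie on either side of the N8 and N1 pair, so these two atoms leave the ring as a unit, the dinitrogen `[N:8]#[N:1]`, in which N8-N1 is a triple bond. The other three ring atoms remain as the open chain `Fc1ccc([N-:2][N+:7]#[C:5]c2ccccc2)cc1`: C5-N7 is now a triple bond, N7 bears a formal positive charge, N2 bears a formal negative charge, and N2 and N7 stay bonded to each other. Electronic energies in the gas phase, barriers from the reactant at its lowest located minimum; both levels on geometries from B3LYP-D3(BJ)/def2-SVP. At B3LYP/def2-SVP this step's barrier is 38.5 kcal/mol, at B3LYP-D3(BJ)/def2-SVP 38.5 kcal/mol: a move by 0.0 kcal/mol. The class's own record, 171 steps computed alike: a median move of -0.1 kcal/mol, eight of ten from -0.6 kcal/mol to +0.2 kcal/mol: this step lies inside that span. Between B3LYP/def2-SVP and B3LYP-D3(BJ)/def2-SVP the class's median move is small, -0.1 kcal/mol: on a next step of this class computed alike it is the allowance that counts: 0.5 kcal/mol around the barrier at B3LYP/def2-SVP with the median added, as in eight of ten or more of these steps. On this step itself 38.5 kcal/mol with the median added gives 38.4 kcal/mol, 0.1 kcal/mol from the 38.5 kcal/mol at B3LYP-D3(BJ)/def2-SVP: within that allowance; with nothing added the two barriers lie 0.0 kcal/mol apart; this step is one of the 171 steps counted.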